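Groups, straight off the drawing: `COC(=O)[c:7]1[cH:6][cH:3]o[cH:9]1.FC(F)C[CH:5]=[O:1]>>COC(=O)[C:7]1=[CH:6][C@H:3]2O[C@@H:9]1[O:1][C@@H:5]2CC(F)F`. The ester group sits on C7, and C7 is bonded to C9, one of the two carbons of the five-membered ring that take a new bond. C9 has the ring oxygen as its other neighbour and carries one hydrogen. C3, the other reacting ring carbon, is also bonded to the ring oxygen and carries one hydrogen; its carbon neighbour is C6, which has a hydrogen too. The aldehyde `[O:1]=[CH:5]CC(F)F` brings the carbonyl pair C5 and O1. C5 carries one hydrogen and a methylene bonded to the difluoromethyl group.

Two bonds form: C3-C5 and C9-O1. In the product drawing, C5-O1 drops to a single bond, C3-C6 and C7-C9 each drop to a single bond, and C6-C7 rises to a double bond. The ring oxygen stays bonded to C3 and C9. The step drawn here, read from left to right, is a hetero-Diels-Alder reaction of a diene with a heterodienophile. At the saddle point the reacting atoms form a ring of six atoms, and the transition state is exo.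

Open questions for these notes: how high is the barrier of this step, and how far does the number differ from level to level? What separates the two sides of the drawing in energy? The level is B3LYP-D3(BJ)/def2-SVP in the gas phase, the energies are given in electronic energy and a barrier is counted from the separated molecules, unless something else is named. Saddle point and minima were optimised at that level, and each further level here is a single point on those geometries.

The step has a 22.3 kcal/mol barrier at B3LYP-D3(BJ)/def2-SVP in the gas phase, in electronic energy, above the separated molecules. A single point on those structures gives a 25.2 kcal/mol barrier at B3LYP-D3(BJ)/def2-TZVP//B3LYP-D3(BJ)/def2-SVP in the gas phase, in electronic energy, above the separated molecules. The next one yields a 23.3 kcal/mol barrier at M06-2X/6-311+G(d,p)//B3LYP-D3(BJ)/def2-SVP in the gas phase, in electronic energy, above the separated molecules. The final single point comes to a 20.5 kcal/mol barrier at PBE0-D3(BJ)/def2-TZVP//B3LYP-D3(BJ)/def2-SVP in the gas phase, in electronic energy, above the separated molecules.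

Now the two sides of the drawing, in the same order of levels. The optimised structures have a 3.7 kcal/mol reaction energy at B3LYP-D3(BJ)/def2-SVP in the gas phase, in electronic energy, between the separate, relaxed molecules of the two sides. The first single point gives an 8.0 kcal/mol reaction energy at B3LYP-D3(BJ)/def2-TZVP//B3LYP-D3(BJ)/def2-SVP in the gas phase, in electronic energy, between the separate, relaxed molecules of the two sides. Next comes a 0.1 kcal/mol reaction energy at M06-2X/6-311+G(d,p)//B3LYP-D3(BJ)/def2-SVP in the gas phase, in electronic energy, between the separate, relaxed molecules of the two sides. The series closes with a -1.3 kcal/mol reaction energy at PBE0-D3(BJ)/def2-TZVP//B3LYP-D3(BJ)/def2-SVP in the gas phase, in electronic energy, between the separate, relaxed molecules of the two sides.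

Back to the barrier: how large is the shift from the level of the optimisation? Set against B3LYP-D3(BJ)/def2-SVP, B3LYP-D3(BJ)/def2-TZVP//B3LYP-D3(BJ)/def2-SVP raises the barrier, counted from the separated molecules, by 2.9 kcal/mol; both barriers are in electronic energy in the gas phase. And for the final single point of the series? Set against B3LYP-D3(BJ)/def2-SVP, PBE0-D3(BJ)/def2-TZVP//B3LYP-D3(BJ)/def2-SVP lowers the barrier, counted from the separated molecules, by 1.8 kcal/mol; both barriers are in electronic energy in the gas phase.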